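`COC(=O)C[C:3](=[CH2:9])[CH2:1][B-:5](F)(F)[N+:8](C)=[CH2:6]>>COC(=O)C[C:3]([CH2:9][CH2:6][N:8](C)[B:5](F)F)=[CH2:1]`

`C[N+:8]([B-:5](F)(F)[CH2:1][C:3](c1cccc(C#N)c1)=[CH2:9])=[CH2:6]>>C[N:8]([B:5](F)F)[CH2:6][CH2:9][C:3](c1cccc(C#N)c1)=[CH2:1]`

As drawn, from left to right, either reaction is a transfer of the allyl group from boron to the imine carbon within the adduct of an allylborane with an imine, over a ring of six, giving an aminoborane.

The single change between the two structures is the group on C3: the (methoxycarbonyl)methyl member carries there a methylene carbon joined to a methyl ester, and the 3-cyanophenyl member carries a benzene ring with a cyano group at its meta position. The rest of the two drawings is identical. In each reactant, B5 bears a negative formal charge and holds two fluorines, N8 and the allyl carbon C1. N8 bears a positive formal charge and holds a methyl group and a double bond to the methylene carbon C6. From C1 the chain runs to C3, which is double-bonded to the methylene end C9.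

In both members, the new bond C9-C6 forms and C1-B5 breaks. C3-C1 rises to a double bond, C9-C3 drops to a single bond, and N8-C6 drops to a single bond. The changed group therefore sits on the middle carbon of the allyl unit, next to C9, which gains a bond, and next to C1, which loses one. The ester of the one member and the cyano group of the other lie further off.

Each product is neutral. N8 holds the methyl group, B5 with its two fluorines, and the chain through C6 and C9 to C3. C1 is a methylene end double-bonded to C3, and C3 still carries the group of its member.

The geometries come from B3LYP-D3(BJ)/def2-SVP for both kinds of energy, the harmonic frequencies from the same level; the level and the medium stay the same throughout: B3LYP-D3(BJ)/def2-SVP, in the gas phase; the two barriers have the same kind of zero: the reactant at its lowest located minimum; at 1.0 kcal/mol or less a gap counts as too close to call; 298.15 K and 1 atm, ideal gas, are the conditions of the free energies.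

The (methoxycarbonyl)methyl member comes to a barrier of 6.6 kcal/mol in electronic energy, the 3-cyanophenyl member to one of 4.7 kcal/mol, a gap of 1.9 kcal/mol with the 3-cyanophenyl member as the lower.

For the (methoxycarbonyl)methyl member the barrier in free energy is 7.7 kcal/mol, for the 3-cyanophenyl member it is 6.4 kcal/mol: the 3-cyanophenyl member has the lower barrier, by 1.3 kcal/mol.

The (methoxycarbonyl)methyl member's barrier moves by +1.1 kcal/mol from electronic energy to free energy, the 3-cyanophenyl member's by +1.7 kcal/mol; taken as the 3-cyanophenyl member's barrier less the (methoxycarbonyl)methyl member's, the gap is -1.9 kcal/mol in electronic energy and -1.3 kcal/mol in free energy, a move of 0.6 kcal/mol.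

Taking the counted pairs of the class together, 182 pairs of 134 reactions, the same change of the kind of energy moves a barrier by 1.6 kcal/mol in the median and a pair's gap by 0.3 kcal/mol, sizes without sign; eight of ten gaps move by 0.6 kcal/mol or less; 117 of the pairs have a gap that is called in electronic energy: in free energy the order is kept in 106 of these, turned round in none and too close to call in 11; this pair is one of those counted.

For a further pair of this class, what the gap is in electronic energy serves as the estimate in free energy, and eight of ten stay within 0.6 kcal/mol of that; a barrier by itself moves by 1.6 kcal/mol in the median, at least twice as far as a gap (0.3 kcal/mol); none of these numbers says how accurate the harmonic treatment is.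

This pair's gap moves by 0.6 kcal/mol, within the allowance of 0.6 kcal/mol; the pair's order holds: the 3-cyanophenyl member has the lower barrier in electronic energy and in free energy.

How often such an estimate holds was counted on some computed cases of the class; for further cases it may hold less often.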